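The bonds to be made and broken are read from the labels of `[H]/N=C(/N)[N@@H+:7]([O-:5])[CH:1]=C>>[H]/N=C(/N)[NH:7][O:5][CH:1]=C`: C1-O5 and N7-C1. A carbon-oxygen bond forms and a carbon-nitrogen bond breaks: this pattern the step shares with the other members of its class, steps that start from one molecule, all from a public data set, all recomputed at one level. The class takes in which changing bonds share an atom and leaves out all else in a structure; in size the members go up to 10 non-hydrogen atoms.

The reactant is a single open-chain molecule with two formal charges of opposite sign on neighbouring atoms. N7 carries the positive charge, and O5, bonded to N7 alone, carries the negative one. N7 has four different substituents: O5, a hydrogen, C1 and the carbon of an amidine unit. It is therefore a stereocentre, and the drawing specifies its configuration. The amidine carbon is unlabelled; it holds an imino group through its double bond and an amino group through a single bond. C1 is a vinyl carbon: it bears one hydrogen, stands in a double bond to a methylene end, and has its single bond to N7. C1 is also the atom that the two changing bonds share. In the same step N7-C1 breaks and C1-O5 forms, and the whole change takes place within the one molecule. The product carries no formal charges. Its new bond is C1-O5, which makes O5 a bridge between N7 and the vinyl carbon C1, while N7 now bears three substituents: O5, its hydrogen and the amidine carbon.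

Both barriers count from the minimum at the reactant end of the path, at B3LYP-D3(BJ)/def2-SVP, with geometries and harmonic frequencies of that level, as an ideal gas at 298.15 K and 1 atm; in this class one molecule passes through the saddle point. To reach a free energy of activation the electronic barrier is corrected for zero-point energy, for thermal enthalpy and, through minus the temperature times its change, for entropy. For this step the calculation gives 33.0 kcal/mol in electronic energy and 31.5 kcal/mol in free energy: its correction is -1.5 kcal/mol. 137 of this class's steps give a median correction of -2.3 kcal/mol; their middle four fifths span -3.4 kcal/mol to -0.6 kcal/mol; the step told here lies inside that range. A margin of 1.7 kcal/mol around the electronic barrier less 2.3 kcal/mol took in at least four in five of these steps: keep it for a further step. Here: 33.0 kcal/mol less 2.3 kcal/mol leaves 30.7 kcal/mol, against 31.5 kcal/mol computed: 0.8 kcal/mol apart, inside the margin.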